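`COc1ccc([N:3]=[N+:1]=[N-:9])cc1.C1[CH:4]=[CH:2]1>>COc1ccc([N:3]2[N:1]=[N:9][C@H:2]3C[C@@H:4]23)cc1`

`CC(C)(C)[N:3]=[N+:1]=[N-:9].C1[CH:4]=[CH:2]1>>CC(C)(C)[N:3]1[N:1]=[N:9][C@@H:2]2C[C@H:4]12`

The two reactions shown share their class: either one, taken from left to right as drawn, is a 1,3-dipolar cycloaddition of an azide to an alkene.

Single change between the two structures: the tert-butyl member has a tert-butyl group where the 4-methoxyphenyl member has a 4-methoxyphenyl group. Left-hand side, in each member: two separate molecules, an organic azide with its chain N3, N1, N9, and cyclopropene, a three-membered carbon ring whose double bond joins C4 and C2. The azide chain is drawn with a positive formal charge on N1 and a negative one on N9. Right-hand side: one neutral molecule. Two bonds form, the same pair in both reactions: N3-C4 and N9-C2. They close a five-membered ring of N3, N1, N9, C2 and C4, and this ring shares the C4-C2 edge with the three-membered ring. Nothing is cut outright: C4-C2 drops to a single bond, and N3-N1 drops to a single bond. The formal charges on N1 and N9 are gone. The changed group is bonded directly to N3 on both sides: on the left-hand side to the end nitrogen of the azide, on the right-hand side to the ring nitrogen that carries the new N3-C4 bond. It sits on an atom whose bonds change.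

Either member's reaction energy is a difference between the separate, relaxed molecules of the two sides: right-hand side less left-hand side; lower means more negative or less positive, and a lower member is named only where the two differ by more than 1.0 kcal/mol; the four numbers rest on the structures optimised in the gas phase; the level B3LYP-D3(BJ)/def2-SVP and electronic energy are common to the four reaction energies.

In the gas phase the reaction energy of the 4-methoxyphenyl member is -53.7 kcal/mol and that of the tert-butyl member -52.2 kcal/mol: a difference of 1.5 kcal/mol, and the 4-methoxyphenyl member lies lower.

The reaction energies in a conductor-like polarizable continuum model of acetonitrile are -56.0 kcal/mol (the 4-methoxyphenyl member) and -54.2 kcal/mol (the tert-butyl member); the difference comes to 1.8 kcal/mol, and the lower value belongs to the 4-methoxyphenyl member.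

The difference, the tert-butyl member's reaction energy less the 4-methoxyphenyl member's, is itself a reaction energy: that of a formal exchange, the tert-butyl member's reaction run forwards and the 4-methoxyphenyl member's run backwards.

On going from the gas phase to the conductor-like model of acetonitrile the reaction energy of the 4-methoxyphenyl member shifts by -2.3 kcal/mol, the one of the tert-butyl member by -2.0 kcal/mol; the difference between the two changes by 0.3 kcal/mol, from +1.5 kcal/mol to +1.8 kcal/mol.

For 837 counted pairs from 758 reactions of the class, this change of medium shifts a reaction energy by 1.0 kcal/mol and the difference within a pair by 0.5 kcal/mol, median sizes; in eight pairs out of ten the difference changes by at most 1.3 kcal/mol; a lower member is named in the gas phase in 574 pairs; in the conductor-like model of acetonitrile that member stays lower in 505, gives way in 8, and the call is too close in 61; this pair was itself counted for the class.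

On a further pair from this class, estimate the difference in the conductor-like model of acetonitrile by the one in the gas phase; eight times out of ten the two lie within 1.3 kcal/mol; in 505 of the 574 ranked pairs the lower member stays the same; for a single reaction energy the median shift is 1.0 kcal/mol: at least twice a difference's 0.5 kcal/mol; agreement between the two settings is counted; the accuracy of the continuum model is a separate matter.

For this pair the rule is off by 0.3 kcal/mol, a miss within the 1.3 kcal/mol that covers eight pairs in ten; the ranking is the same both times: the 4-methoxyphenyl member lies lower in the gas phase and in the conductor-like model of acetonitrile.

How often such an estimate holds was counted on some computed cases of the class; for further cases it may hold less often.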